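How high is the barrier to motion in the saturated ring of this substituted quinazoline? The case begins with the drawing: `CC(C)(C)c1cc(Nc2c3cccc(F)c3n[c:2]([N:3]3[C@H:4]([CH3:8])[CH2:5][NH:6][CH2:7][CH2:10]3)[n:1]2)n[nH]1`. A neural network potential named OrbMol v2 produced both geometries and energies. The core is a benzene ring fused to a pyrimidine ring, and a fluorine atom sits on the benzene ring at the carbon beside the fusion atom that bears a ring nitrogen. On the pyrimidine ring, N1 is bonded to C2, and C2 lies between N1 and the other ring nitrogen. The carbon on the far side of N1 carries an amine bridge to a pyrazole ring, and that pyrazole ring bears a tert-butyl group. These aromatic parts stand outside the motion, joined to the saturated ring through the bond from C2 to N3. What happens here is a piperazine ring leaving its chair. The moving part runs C4-C5-N6-C7-C10-N3, and the bond from N3 back to C4 closes the ring. C4 is a stereocentre and carries the methyl carbon C8, beside the aromatic substituent on N3. C5, C7 and C10 are methylene carbons, and N6 carries H6.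

The drawing leaves several matters open. Which chair starts the path, and does the methyl group on C4 stand axial or equatorial in it? What shape lies at the far end? Does N3, bonded to the aromatic carbon C2, stay pyramidal or go flat along the way? How does the surrounding of the N3-C2 bond look at the transition state? What does the passage cost, in electronic energy and in free energy, and does the final form end above the start?

The potential approximates ωB97M-V with def2-TZVPD. The chair is the one in which C8 on C4 is axial and H6 on N6 is equatorial. The path starts from this chair, which need not be the lower one. The two minima are a chair and a twist-boat. The total of the bond angles around N3 moves from about 355° through 359° at the transition state to about 360°. At the transition state the departure from flat about N3-C2 comes to about 0°. Barriers count from the starting minimum, as gas-phase electronic energy, except where stated. The passage costs a climb of 10.6 kcal/mol in electronic energy to the saddle point. The barrier comes from a single starting conformer. The same step carries 10.5 kcal/mol as the free energy of activation at 298 K (low modes after Grimme). In the twist-boat the ring faces a return barrier of 7.2 kcal/mol in electronic energy. Counted from the start, the final form is 3.4 kcal/mol higher in electronic energy. The free energy of the step at 298 K comes to 2.9 kcal/mol. Other ways out of this chair, and the other chair, were not computed.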